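Let us read the groups off the board: `C1COC([c:6]2[cH:10][cH:5][cH:2][c:8]([O:4][CH2:11][CH:13]=[CH2:9])[cH:3]2)O1>>C1COC([C:6]2=[CH:3][C:8](=[O:4])[C@H:2]([CH2:9][CH:13]=[CH2:11])[CH:5]=[CH:10]2)O1`. On the left we have a benzene ring with two substituents. C8 carries O4, and O4 carries the allyl chain, with C11 joined to C13 and C13 doubly bonded to the methylene end C9. C6 carries a five-membered cyclic acetal. C3 stands between C6 and C8, and C2, the other ring neighbour of C8, bears a hydrogen. On the right C2 holds that hydrogen and the allyl chain, attached through C9, and C8 has become a carbonyl carbon. So C2-C9 forms and O4-C11 breaks. C8-O4 rises to a double bond, C11-C13 rises to a double bond, and C13-C9 drops to a single bond. Around the ring, C5-C10 rises to a double bond and so does C6-C3, while C2-C8, C3-C8, C2-C5 and C10-C6 each drop to a single bond.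

As drawn, from left to right, this step is a Claisen-type [3,3]-sigmatropic rearrangement of an allyl vinyl or allyl aryl ether, sulfide or amine.

The six atoms C2, C8, O4, C11, C13 and C9 make up the ring in which bonds form and break, and at the saddle point they lie in a chair.

The forecaster reasoned that the forming bond must pay the price of taking the ring out of its benzene form. The forecaster judged the acetal on C6 a neutral spectator that should leave the barrier much as for a plain allyl phenyl ether. The forecaster reasoned that the carbon-oxygen bond was relatively strong (a mistake, as the O-allyl bond of an allyl aryl ether is weak for a carbon-oxygen bond) and that the ring had to give up its benzene form, so O4-C11 should change after C2-C9. The forecaster expected a central transition state and a path in a single stage.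

We walk the path now, with C2-C9 and O4-C11 in view. What follows is electronic energy at B3LYP-D3(BJ)/def2-SVP in the gas phase, with each barrier counted from the minimum at the reactant end of the path, wherever nothing else is named. By bond order is meant the Wiberg bond order in the IAO basis, by charge the IAO charge. 1% of the way along the stretch of the path in which the bonds change, the electronic energy at B3LYP-D3(BJ)/def2-SVP in the gas phase lies 13.0 kcal/mol above the minimum at the reactant end of the path; C2-C9 measures 2.63 Å (bond order 0.04), O4-C11 measures 1.48 Å (0.88).

Where does the transition state lie? The transition state lies at 53% of the stretch of the path in which the bonds change. The blind forecast that the transition state would be central holds: the two forming and breaking bonds have made 54% of their change in bond order at the transition state, on average: by that measure (under 40% early, over 60% late) it is central; where it lies on the way, in per cent of the stretch, is another measure.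

How high is that saddle point? The calculation finds a 40.1 kcal/mol barrier at ωB97M-V/def2-TZVP//B3LYP-D3(BJ)/def2-SVP in the gas phase, in electronic energy, above the minimum at the reactant end of the path. The path itself carries a 34.5 kcal/mol barrier at B3LYP-D3(BJ)/def2-SVP in the gas phase, in electronic energy, above the minimum at the reactant end of the path. The blind forecast of 33.0 kcal/mol for the barrier in electronic energy above the minimum at the reactant end of the path at B3LYP-D3(BJ)/def2-SVP in the gas phase turned out 1.5 kcal/mol too low, which counts as a hit.

Do C2-C9 and O4-C11 move as one, or does one of them change ahead of the other? The blind forecast that C2-C9 would change before O4-C11 along the path does not hold: along the path O4-C11 changes before C2-C9. O4-C11 has made half of its change by 39% of the stretch of the path in which the bonds change, and C2-C9 has made half of its change by 61% of that stretch. At the transition state, O4-C11 is further along than C2-C9. The blind forecast that the path would run in one stage holds: the path has a single stage.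

We turn back to C2-C9 and O4-C11. 96% of the way along the stretch of the path in which the bonds change, the electronic energy at B3LYP-D3(BJ)/def2-SVP in the gas phase lies 20.1 kcal/mol above the minimum at the reactant end of the path; C2-C9 measures 1.66 Å (bond order 0.86), O4-C11 measures 2.48 Å (0.04).

From the point at 96% of that stretch the energy has 7.9 kcal/mol yet to fall to the minimum at the product end of the path. The calculation gives a reaction energy of 12.2 kcal/mol at B3LYP-D3(BJ)/def2-SVP in the gas phase, in electronic energy, between the minima at the two ends of the path.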